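`N[CH:5]=[O:1].O[C:2]#[CH:9]`

Two new bonds have to be made here: C5-C9 forms between the carbonyl carbon of the amide and the unsubstituted end of the alkyne, and O1-C2 forms between the carbonyl oxygen and the alkyne carbon that bears the hydroxyl group. Nothing is cut outright. The bond C5-O1 drops to a single bond, and the triple bond C2-C9 is left as a double bond. The partners are `N[CH:5]=[O:1]` and `O[C:2]#[CH:9]`, and what comes out is `N[CH:5]1[O:1][C:2](O)=[CH:9]1`, a small ring of one oxygen and three carbons, with the amino group on C5 and the hydroxyl group on C2.

At the saddle point the reacting atoms O1, C5, C9 and C2 form a ring of four atoms. The saddle point and the minima on both sides of it were optimised at B3LYP-D3(BJ)/def2-SVP, and every other level named below is a single energy evaluation on those same structures.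

For someone who wants to use such a number, the questions are plain. How high is the climb to this saddle point? What does each of the other levels make of it? And what is the part of the dispersion term?

A word on bookkeeping comes before any energy: barriers are counted from the separated molecules; unless something else is named they are given in electronic energy, in the gas phase, at B3LYP-D3(BJ)/def2-SVP.

For the climb at the geometry's own level, the calculation gives a 36.7 kcal/mol barrier in electronic energy above the separated molecules at B3LYP-D3(BJ)/def2-SVP in the gas phase. With the dispersion term left out, the result is a 39.7 kcal/mol barrier in electronic energy above the separated molecules at B3LYP/def2-SVP//B3LYP-D3(BJ)/def2-SVP in the gas phase. Next in the list of levels comes a 40.2 kcal/mol barrier in electronic energy above the separated molecules at M06-2X/def2-TZVP//B3LYP-D3(BJ)/def2-SVP in the gas phase. The remaining level yields a 37.8 kcal/mol barrier in electronic energy above the separated molecules at ωB97M-V/def2-TZVP//B3LYP-D3(BJ)/def2-SVP in the gas phase.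

Now the differences against the geometry's own level, in the same order. As for dispersion, at B3LYP-D3(BJ)/def2-SVP, in electronic energy, the D3(BJ) dispersion term lowers the barrier, counted from the separated molecules, by 3.1 kcal/mol. For the second comparison, in electronic energy in the gas phase, the change from B3LYP-D3(BJ)/def2-SVP to M06-2X/def2-TZVP//B3LYP-D3(BJ)/def2-SVP raises the barrier, counted from the separated molecules, by 3.5 kcal/mol. For the third, in electronic energy in the gas phase, the change from B3LYP-D3(BJ)/def2-SVP to ωB97M-V/def2-TZVP//B3LYP-D3(BJ)/def2-SVP raises the barrier, counted from the separated molecules, by 1.1 kcal/mol.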